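`[N-:4]=[N+:9]=[O:8].CC(C)[C:5](C)=[CH2:2]`

The ring to keep in view has five atoms: O8, N9, N4, C5 and C2. The step as drawn: `[N-:4]=[N+:9]=[O:8].CC(C)[C:5](C)=[CH2:2]>>CC(C)[C@@:5]1(C)[N:4]=[N:9][O:8][CH2:2]1`. The step drawn here, read from left to right, is a 1,3-dipolar cycloaddition of nitrous oxide to an alkene.

Reading the left side: in `[N-:4]=[N+:9]=[O:8]` the three atoms form a chain, with N4 at one end, N9 in the middle and O8 at the other end. N9 carries the formal plus charge and N4 the formal minus charge. N4-N9 and O8-N9 are both drawn double. In `CC(C)[C:5](C)=[CH2:2]` C2 is a methylene end, double-bonded to C5, and C5 also carries a methyl group and an isopropyl group.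

Reading the right side: `CC(C)[C@@:5]1(C)[N:4]=[N:9][O:8][CH2:2]1` is a five-membered ring. C5 is joined to N4, N4 is double-bonded to N9, N9 is joined to O8, O8 is joined to C2, and C2 is joined back to C5. The formal charges are gone. Two bonds form: O8-C2 and N4-C5. O8-N9 drops to a single bond. C2-C5 drops to a single bond.

Two things to settle along the path: the height of the barrier and the place of the transition state. Conventions for these notes: unless something else is named, an energy here is an electronic energy at B3LYP-D3(BJ)/def2-SVP in the gas phase and a barrier is counted from the complex of the two partners. Also, bond orders are Wiberg bond orders in the IAO basis.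

The atoms to watch are the two pairs that end up bonded, O8 with C2 and N4 with C5. For these pairs, the point at 1% of the stretch of the path in which the bonds change has an electronic energy at B3LYP-D3(BJ)/def2-SVP in the gas phase of 15.5 kcal/mol above the complex of the two partners, with 2.45 Å for O8-C2 (bond order 0.05), 2.48 Å for N4-C5 (0.05).

Now the top of the climb, with the same four atoms in view. How high is the barrier? The calculation gives a 28.6 kcal/mol barrier at B3LYP-D3(BJ)/def2-SVP in the gas phase, in electronic energy, above the complex of the two partners. Right beside it stands a 32.9 kcal/mol barrier at ωB97M-V/def2-TZVP//B3LYP-D3(BJ)/def2-SVP in the gas phase, in electronic energy, above the complex of the two partners.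

Where does the transition state lie? 45% of the stretch of the path in which the bonds change lies before the transition state. Judged by how far the bond changes have come at the transition state, 40% on average (under 40% early, over 60% late), the transition state is central; the per cent of the stretch says where it lies on the way, which is another measure. The path runs in one stage.

What do O8-C2 and N4-C5 measure at the transition state? The point at 45% of the stretch of the path in which the bonds change has an electronic energy at B3LYP-D3(BJ)/def2-SVP in the gas phase of 28.6 kcal/mol above the complex of the two partners, with 2.06 Å for O8-C2 (bond order 0.35), 2.05 Å for N4-C5 (0.41).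

Past the transition state, O8 with C2 and N4 with C5 are again the pairs to read. The point at 99% of the stretch of the path in which the bonds change has an electronic energy at B3LYP-D3(BJ)/def2-SVP in the gas phase of 0.3 kcal/mol above the complex of the two partners, with 1.51 Å for O8-C2 (bond order 0.89), 1.58 Å for N4-C5 (0.90). The path goes on beyond the point at 99% of that stretch: the energy there is still 4.8 kcal/mol above the minimum at the product end of the path. For the whole step the calculation finds a reaction energy of -4.5 kcal/mol at B3LYP-D3(BJ)/def2-SVP in the gas phase, in electronic energy, between the minima at the two ends of the path.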